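`CCC[C-:9]([C:5](C)=[CH2:3])[N+:4](C)=[CH2:8]>>CCC[C:9]1=[C:5](C)[CH2:3][CH2:8][N:4]1C`

`C[Si](C)(C)[C-:9]([C:5](C)=[CH2:3])[N+:4](C)=[CH2:8]>>C[Si](C)(C)[C:9]1=[C:5](C)[CH2:3][CH2:8][N:4]1C`

The two reactions drawn here belong to one class: read from left to right, each is a 1,5-electrocyclisation of a C-vinyl azomethine ylide.

Both the propyl member and the trimethylsilyl member start from the same five-atom chain, C3, C5, C9, N4, C8, with a double bond at each end: C5-C3 and N4-C8. Formal charges stand on two neighbouring atoms of that chain, negative on C9 and positive on N4. A methyl group sits on C5 and another on N4, and C3 and C8 are terminal methylene carbons. In both reactions the two ends of the chain join: C8-C3 forms, and no bond is drawn as broken. C9-C5 rises to a double bond. C5-C3 drops to a single bond, and so does N4-C8. The one group that is changed sits on C9: a straight propyl chain in the propyl member, and in the trimethylsilyl member a silicon atom that carries three methyl groups and is bonded directly to C9. C9 is neither end of the new bond C8-C3; it is one end of C9-C5, and it stands next to N4 as well. The products are neutral five-membered rings of N4, C9, C5, C3 and C8, with the double bond C9-C5 inside the ring and the propyl or trimethylsilyl group on C9.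

A gap is called only where it is larger than 1.0 kcal/mol; the barriers are given in electronic energy, in the gas phase; each structure is the one optimised at B3LYP-D3(BJ)/def2-SVP, whatever the level of its energy; either member's barrier starts from the reactant at its lowest located minimum. For the propyl member the barrier at B3LYP-D3(BJ)/def2-SVP is 8.8 kcal/mol, for the trimethylsilyl member it is 9.9 kcal/mol; the propyl member's is the lower by 1.1 kcal/mol. At B3LYP-D3(BJ)/def2-TZVP one finds a barrier of 9.5 kcal/mol for the propyl member and of 10.4 kcal/mol for the trimethylsilyl member: the two lie 0.9 kcal/mol apart, too close to call. The change from B3LYP-D3(BJ)/def2-SVP to B3LYP-D3(BJ)/def2-TZVP moves the propyl member's barrier by +0.7 kcal/mol and the trimethylsilyl member's by +0.5 kcal/mol; the gap, the trimethylsilyl member's barrier less the propyl member's, goes from +1.1 kcal/mol to +0.9 kcal/mol: a move of 0.2 kcal/mol. Across 141 counted pairs of 99 reactions in this class, barriers move by 0.7 kcal/mol in the median, gaps by 0.2 kcal/mol, each taken without its sign; in eight of ten pairs the gap moves by 0.4 kcal/mol at most; where the gap is called at B3LYP-D3(BJ)/def2-SVP, in 72 pairs, the order holds at B3LYP-D3(BJ)/def2-TZVP in 64, turns in none and is too close to call in 8; this pair is among those counted. Turning to a further pair of the class, take the gap at B3LYP-D3(BJ)/def2-SVP as the estimate of the gap at B3LYP-D3(BJ)/def2-TZVP, usually to within 0.4 kcal/mol; the barriers themselves move at least twice as far: 0.7 kcal/mol in the median against 0.2 kcal/mol; these numbers are on the change of level alone, not on how true either level is. The gap of this pair moves by 0.2 kcal/mol, which lies within the 0.4 kcal/mol that covers eight cases of ten; the order of the two is called at B3LYP-D3(BJ)/def2-SVP and too close to call at B3LYP-D3(BJ)/def2-TZVP.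

How often such an estimate holds was counted on some computed cases of the class; for further cases it may hold less often.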